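What barrier, what lengths at the transition state and what position of the saddle point belong to the step `N#CC[C:7](CC#N)=[S:8].CC(C)[C:5](=[O:2])[O:1][OH:4]>>N#CC[C:7](CC#N)=[S:8]=[O:4].CC(C)[C:5]([OH:2])=[O:1]`?

The forecaster reasoned that S8 would attack O4 along the axis of the O4-O1 bond and that H4 would migrate to O2 in the same motion. It expected the breaking of O4-O1 and the making of S8-O4 to be the main events. The forecaster argued that a thiocarbonyl sulfur should be a strongly nucleophilic center and that this should keep the barrier down. It reasoned that the two cyanomethyl groups flanking C7 should pull electron density away and that the sulfur should be somewhat less electron rich for it. The forecaster judged that these two effects would net out to its figure for the barrier above the separated reactants. It expected O4-O1 to be clearly stretched at the saddle point. It expected H4 to be still chiefly bound to O4 and H4-O2 to be clearly short of a full bond. The forecaster concluded that a partly broken O4-O1 and a partly formed S8-O4 would place the transition state centrally between reactants and products.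

As drawn, from left to right, this step is an oxidation of a thiocarbonyl compound at sulfur to a sulfine (a thiocarbonyl oxide) by a peracid.

Partner A is `N#CC[C:7](=[S:8])CC#N`, which bears C7 and S8, and partner B is `CC(C)[C:5](=[O:2])[O:1][OH:4]`, which bears O1, O2, H4, O4 and C5. Partner A carries a cyanomethyl group on each side of C7. In partner B, O1 is joined to C5 and to O4, H4 stands on O4, and O2 is the carbonyl oxygen on C5. As drawn, S8-O4 and H4-O2 form, O4-H4 and O4-O1 break, O1-C5 rises to a double bond and C5-O2 drops to a single bond.

The answer begins with the shape of the path. The path runs in one stage. The next thing to settle is the geometry of the bonds that change. Partner B enters with O4-O1 measuring 1.43 Å at the reactant end of the path. In the optimised structure this bond stands at the value O4-O1 measuring 1.86 Å at the transition state; the forecast of 1.88 Å for O4-O1 came out 0.02 Å too long, which counts as a hit. The hydrogen is the next atom to look at. The optimised structure has H4-O2 measuring 1.59 Å; the forecast of 1.55 Å for H4-O2 came out 0.04 Å too short, which counts as a hit. O4-H4 at the transition state, 1.02 Å, is shorter than H4-O2, 1.59 Å. At sulfur the structure shows S8-O4 measuring 2.08 Å at the transition state, and the path ends with S8-O4 measuring 1.50 Å at the product end of the path.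

The height of the climb is the next question, and it begins with what each partner pays. Unless something else is named, an energy here is an electronic energy with zero-point energy at ωB97M-V/def2-TZVP on geometries from B3LYP-D3(BJ)/def2-SVP in the gas phase and a barrier is counted from the separated molecules. Among the frontier orbitals, the gap from the HOMO of partner A to the LUMO of partner B at B3LYP-D3(BJ)/def2-SVP, 6.8 eV, is larger than the gap from the HOMO of partner B to the LUMO of partner A at B3LYP-D3(BJ)/def2-SVP, 4.5 eV. The electronic distortion energy of partner A at B3LYP-D3(BJ)/def2-SVP in the gas phase, 0.6 kcal/mol, is smaller than that of partner B, 27.9 kcal/mol. The 0.6 kcal/mol of electronic energy to distort partner A, the 27.9 kcal/mol of electronic energy to distort partner B and the electronic interaction energy of -19.1 kcal/mol between them add up to the barrier of 9.4 kcal/mol in electronic energy above the separated molecules at B3LYP-D3(BJ)/def2-SVP in the gas phase. The climb asked about comes out as a barrier of 20.6 kcal/mol at ωB97M-V/def2-TZVP//B3LYP-D3(BJ)/def2-SVP in the gas phase, in electronic energy with zero-point energy, above the separated molecules. The blind forecast of 12.0 kcal/mol for the barrier in electronic energy with zero-point energy above the separated molecules at ωB97M-V/def2-TZVP//B3LYP-D3(BJ)/def2-SVP in the gas phase came out 8.6 kcal/mol too low.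

That leaves the position of the saddle point, and the measure for it is the progress of each bond. By bond order is meant the Wiberg bond order in the IAO basis, by charge the IAO charge, at B3LYP-D3(BJ)/def2-SVP. For the two bonds between heavy atoms, S8-O4 stands at 41% of its change in bond order at the transition state, and O4-O1 stands at 51% of its change in bond order. For the hydrogen, H4-O2 stands at 15% of its change in bond order, and O4-H4 stands at 14% of its change in bond order. H4-O2 and O4-H4 are about equally far along at the transition state. Across the two partners, partner A has given up 0.41 e of charge at the transition state, and partner B has taken up 0.41 e of charge at the transition state. The four forming and breaking bonds have made 30% of their change in bond order on average at the transition state. The blind forecast that the transition state would be central does not hold: the saddle point is early.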